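An answer to this question starts with the groups that flank the ring-to-ring bond in each molecule, and it reads them straight off the drawing, one structure at a time.
Both energies and geometries were produced by a neural network potential, OrbMol v2.
The first structure is `COc1c[c:2](OC)[c:6](-[c:1]2[c:4]([C:8]#N)c(OC)nc(-c3cc4ccccc4o3)[cH:7]2)[cH:5]c1`, compound P, where C1-C6 links a pyridine ring to a phenyl ring.
The pyridine ring also carries a methoxy group beside its nitrogen and a benzofuran unit on the other side of that nitrogen, while the phenyl ring holds a further methoxy group at the position opposite C6.
Around C1-C6 of compound P, C7 bears a hydrogen, C4 bears a cyano group, C5 bears a hydrogen and C2 bears a methoxy group.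
The second structure is `N#[C:16][c:9]1c(Br)nc(-c2ccc(Cl)cc2)[cH:15][c:13]1-[c:10]1[cH:12]cc(Cl)c[c:14]1Cl`, compound Q, where C13-C10 again links a pyridine ring to a phenyl ring.
Its pyridine ring carries a bromine beside the nitrogen and a chlorophenyl ring on the other side of that nitrogen, and its phenyl ring holds a further chlorine opposite C10.
Of the four atoms beside the axis of compound Q, C9 bears a cyano group, C15 bears a hydrogen, C14 bears a chlorine and C12 bears a hydrogen.
The third structure is `CC(=O)Nc1ccc(Sc2nc(N)[c:22]([C:21]#N)[c:24](-[c:19]3[c:17](F)ccc[c:23]3[F:18])[c:20]2C#N)cc1`, compound R, where C24-C19 also links a pyridine ring to a phenyl ring.
Here an amino group sits beside the nitrogen, and on the other side of that nitrogen a sulfur atom leads to a phenyl ring carrying an acetamide group.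
Of the four atoms beside the axis of compound R, C22 bears a cyano group, C20 bears a cyano group, C17 bears a fluorine and C23 bears a fluorine.
In each the step is the passage of two joined aromatic rings through one plane.
Each rotation pairs the flanking atoms across the axis, one pair on either edge.
Going through the plane brings C4 of compound P past C5 and C7 past C2.
Going through the plane brings C9 of compound Q past C12 and C15 past C14.
Going through the plane brings C22 of compound R past C23 and C20 past C17.
The ring planes give a second reading of the motion.
The angle between the two ring planes of compound P reads 0° in the transition structure, against about 50° in the first minimum and about 50° in the second minimum.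
The angle between the two ring planes of compound Q reads 1° at the saddle point, against about 60° in the first minimum and about 60° in the second minimum.
The angle between the two ring planes of compound R moves from about 60° through 5° at the saddle to about 70°.
The potential approximates ωB97M-V with def2-TZVPD.
The contacts along one edge can be read from the same geometries.
Where C4 of compound P passes C5, C8···H5 closes to 2.08 Å at the saddle point.
On the edge where C9 of compound Q faces C12, the closest contact at the transition state is C16···H12 at 2.04 Å.
How do the barriers rank across these molecules?
Counting starts at the starting form, with gas-phase electronic energy.
The computation returns a climb of 8.3 kcal/mol to the saddle point for compound P, alongside a 13.8 kcal/mol barrier for compound Q.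
The third structure needs a climb of 29.4 kcal/mol to the saddle point for compound R.
Each barrier comes from one starting conformer only.
The ends of the paths come next.
The end of compound P lies at 0.1 kcal/mol against the start, which counts as level.
The end minus the start of compound Q comes to 0.3 kcal/mol, and the two count as level.
A single way over the top was found per molecule, and more may exist.
The end of compound R lies at 0.4 kcal/mol against the start, which counts as level.
Ranked by rising barrier: compound P, compound Q, compound R.
Where C22 of compound R passes C23, the nearest approach is C21···F18 at 2.36 Å.
These are different molecules, so a gap in barrier need not come from the axis alone.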